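Which bonds change in the step `C[C:8]#[N+:4][CH2-:2].CS[C:1](C)=[CH2:5]>>CS[C@:1]1(C)[C:8](C)=[N:4][CH2:2][CH2:5]1`, and what is its barrier? The step drawn here, read from left to right, is a 1,3-dipolar cycloaddition of a nitrile ylide to an alkene. The bonds C8-C1 and C2-C5 have to be made, and C1-C5 drops to a single bond. The ylide is a chain of three atoms: C2 is a methylene end with a formal negative charge, N4 carries a formal positive charge, and C8 is triple-bonded to N4 and bears a methyl group. The alkene has a methylene end at C5, and its other end, C1, bears a methyl group and a methylthio group. The product is a neutral five-membered ring of C1, C8, N4, C2 and C5, in which C8 and N4 share a double bond. C1 is now a stereocentre in the ring, bearing the methyl and methylthio groups, and C2 and C5 are adjacent ring methylene groups. The two barriers are taken from the separated molecules; one level serves throughout, B3LYP-D3(BJ)/def2-SVP in the gas phase, for geometries and harmonic frequencies too; in this class two molecules meet at the saddle point. At absolute zero the vibrations still hold energy, the zero-point energy; its change up to the saddle point corrects the electronic barrier. A correction of +0.9 kcal/mol leads from this step's barrier of 2.5 kcal/mol in electronic energy to 3.4 kcal/mol with zero-point energy. Among 111 steps of this class the correction runs from +0.9 kcal/mol to +1.6 kcal/mol in four cases of five, with +1.3 kcal/mol as its median; the step told here lies at the lower end of that range. The rule to carry over: electronic barrier plus 1.3 kcal/mol gives the barrier with zero-point energy, within 0.4 kcal/mol for at least four in five counted steps. The rule's answer for this step is 3.8 kcal/mol, the calculated barrier 3.4 kcal/mol; they part by 0.4 kcal/mol: inside the margin.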